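I start with what is drawn. The reactant is `C/[CH:6]=[C:4](/C)[C:5](O)=[CH2:3]`. C3 is a terminal methylene carbon, doubly bonded to C5. C5 carries the hydroxyl group and is joined to C4. C4 carries a methyl group and is doubly bonded to C6. C6 carries a hydrogen and a second methyl group. So I have a chain of four carbons, C3, C5, C4, C6, with two double bonds and a single bond between them.

Now the product, `C[CH:6]1[CH2:3][C:5](O)=[C:4]1C`. C6 and C3 are joined, so a ring has closed. I go through the bonds one by one. C6-C3 forms. C5-C3 drops to a single bond. C5-C4 rises to a double bond. C4-C6 drops to a single bond. The hydroxyl group stays on C5 and the methyl groups stay on C4 and C6. At the saddle point the reacting atoms form a ring of four atoms.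

That settles what happens. It leaves the energies open. How high is the barrier for closing this chain? How does the product minimum stand against the reactant minimum? And what number does each of the other levels give on the same set of structures?

I fix the convention before any energy: the level is B3LYP-D3(BJ)/def2-SVP in the gas phase and the energies are given in electronic energy, unless something else is named; a barrier is counted from the minimum at the reactant end of the path.

For the climb to the saddle point I find a barrier in electronic energy above the minimum at the reactant end of the path at B3LYP-D3(BJ)/def2-SVP in the gas phase that comes to 44.6 kcal/mol. Across the whole step, the computed result is a 5.8 kcal/mol reaction energy in electronic energy between the minima at the two ends of the path at B3LYP-D3(BJ)/def2-SVP in the gas phase.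

Next I take away the dispersion term and keep the basis set. The structures stay as they are, and going from B3LYP-D3(BJ)/def2-SVP to B3LYP/def2-SVP//B3LYP-D3(BJ)/def2-SVP, in electronic energy in the gas phase, moves the barrier, counted from the minimum at the reactant end of the path, by 0.1 kcal/mol, which counts as about the same. Between the end points the single points give a 5.1 kcal/mol reaction energy in electronic energy between the minima at the two ends of the path at B3LYP/def2-SVP//B3LYP-D3(BJ)/def2-SVP in the gas phase.

Then the next level by name. Here going from B3LYP-D3(BJ)/def2-SVP to M06-2X/def2-TZVP//B3LYP-D3(BJ)/def2-SVP, in electronic energy in the gas phase, raises the barrier, counted from the minimum at the reactant end of the path, by 3.0 kcal/mol. For the ends of the path I read a 5.6 kcal/mol reaction energy in electronic energy between the minima at the two ends of the path at M06-2X/def2-TZVP//B3LYP-D3(BJ)/def2-SVP in the gas phase.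

One level remains. With it, going from B3LYP-D3(BJ)/def2-SVP to ωB97M-V/def2-TZVP//B3LYP-D3(BJ)/def2-SVP, in electronic energy in the gas phase, raises the barrier, counted from the minimum at the reactant end of the path, by 1.5 kcal/mol. The step as a whole comes out with a 4.3 kcal/mol reaction energy in electronic energy between the minima at the two ends of the path at ωB97M-V/def2-TZVP//B3LYP-D3(BJ)/def2-SVP in the gas phase.

I set the four barriers side by side: keeping the structures of the saddle point and of the minima on both sides as B3LYP-D3(BJ)/def2-SVP gave them, the barrier in electronic energy above the minimum at the reactant end of the path in the gas phase is 44.6 kcal/mol at B3LYP-D3(BJ)/def2-SVP, 44.7 kcal/mol at B3LYP/def2-SVP, 47.5 kcal/mol at M06-2X/def2-TZVP and 46.1 kcal/mol at ωB97M-V/def2-TZVP.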